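A: In `CC[C:1]1=[CH:9][CH2:6][C:5](=[O:2])[C@@H:3]1C` and `CCOC(=O)[C:1]1=[CH:9][CH2:6][C:5](=[O:2])[C@@H:3]1C` the ring has five atoms: C1, C9, C6, C5 and C3. C5 carries the ketone oxygen O2, C3 carries a methyl group, C6 is a methylene, and C1 and C9 share the ring double bond. The one change sits on C1: an ethyl group in one member, an ethoxycarbonyl group in the other.

B: And the bonds that change?

A: C6-C5 and C3-C5 break, and C5 leaves with O2 as carbon monoxide. C1-C3 and C6-C9 rise to double bonds, C5-O2 rises to a triple bond, and C9-C1 drops to a single bond. The four ring carbons that stay behind make up the diene, `[CH2:6]=[CH:9]/[C:1](=[CH:3]/C)CC` or `[CH2:6]=[CH:9]/[C:1](=[CH:3]/C)C(=O)OCC`. The varied group therefore stands on an atom of the new diene, and that atom is bonded to C3, one of the two carbons that lose C5.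

B: What would one expect from that group?

A: The forecaster reasoned that an ester on C1 would accept conjugation from the delocalised system developing over the four carbons. It reasoned that the ester would be conjugated with one isolated double bond in the reactant and with an extended system at the transition state. The forecaster expected the ethyl group to leave the barrier nearly unchanged. It expected the ester member to have the lower barrier, and it guessed a size for the gap. What follows is electronic energy at ωB97M-V/def2-TZVP on geometries from B3LYP-D3(BJ)/def2-SVP in the gas phase wherever nothing else is named, with each barrier counted from the reactant at its lowest located minimum. On the order of the two members, the blind forecast that the ethoxycarbonyl member would have the lower barrier holds: the barrier in electronic energy above the reactant at its lowest located minimum at ωB97M-V/def2-TZVP//B3LYP-D3(BJ)/def2-SVP in the gas phase for the ethoxycarbonyl member, 54.3 kcal/mol, is lower than that for the ethyl member, 56.2 kcal/mol. The blind forecast of 2.0 kcal/mol for the gap by which the ethoxycarbonyl member would lie below the other, both barriers taken in electronic energy above the reactant at its lowest located minimum at ωB97M-V/def2-TZVP//B3LYP-D3(BJ)/def2-SVP in the gas phase, came out 0.1 kcal/mol too large, which counts as a hit.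

B: State the effect of the change once, from member to member.

A: Across the pair, the barrier in electronic energy above the reactant at its lowest located minimum at ωB97M-V/def2-TZVP//B3LYP-D3(BJ)/def2-SVP in the gas phase of the ethoxycarbonyl member lies 1.9 kcal/mol below that of the ethyl member.

B: And on the energies of the geometry step itself?

A: There, the barrier in electronic energy above the reactant at its lowest located minimum at B3LYP-D3(BJ)/def2-SVP in the gas phase for the ethoxycarbonyl member, 51.6 kcal/mol, is lower than that for the ethyl member, 53.3 kcal/mol.

B: Now the two transition states. Where do they stand on the path?

A: The charges are IAO charges and the bond orders are of Wiberg's kind, in the IAO basis, at B3LYP-D3(BJ)/def2-SVP. The transition state is central in both members.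

B: Take C6-C5, on the methylene side. How far has it come?

A: The share of its change in bond order that C6-C5 has made at the transition state of the ethyl member, 58%, is smaller than that at the transition state of the ethoxycarbonyl member, 64%. Within the ethyl member, C6-C5 and C3-C5 are about equally far along at the transition state of the ethyl member.

B: And C3-C5, the other bond to C5, with the charges on the atoms at the two ends of the leaving carbon's bonds?

A: The two members are about the same in the share of its change in bond order that C3-C5 has made, the charge on C6 and the charge on C5, all at the transition state.

B: Where does the step end, once carbon monoxide has gone?

A: The reaction energy in electronic energy between the separate, relaxed molecules of the two sides at ωB97M-V/def2-TZVP//B3LYP-D3(BJ)/def2-SVP in the gas phase for the ethoxycarbonyl member, 28.4 kcal/mol, is higher than that for the ethyl member, 25.8 kcal/mol.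

B: Back to the transition state. C3 is bonded to C1, the atom that carries the group. What charge does C3 hold?

A: The charge on C3 at the transition state of the ethyl member, -0.11 e, is more negative than that at the transition state of the ethoxycarbonyl member, -0.07 e.

B: Does the barrier go along with the charge on C3 here?

A: In this pair the lower barrier in electronic energy above the reactant at its lowest located minimum at ωB97M-V/def2-TZVP//B3LYP-D3(BJ)/def2-SVP in the gas phase goes with the less negative charge on C3 at the transition state.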